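The bonds to make and break can be read off `C[C:6]#[N+:7][N-:10][C:2](c1cccc(F)c1)=[C:3](C)[CH3:5]>>C/[CH:6]=[N:7]/[N:10]=[C:2](/c1cccc(F)c1)[C:3](C)=[CH2:5]`: H5-C6 forms and H5-C5 breaks. The step drawn here, read from left to right, is a [1,6] shift of hydrogen from a methyl group, cis to the dipole on the far carbon of the vinyl group, to the nitrile carbon of an N-vinyl nitrile imine, giving an azine. This shift is one of two rival steps of this nitrile imine, and this calculation does not show it to beat the other, ring closure to a 4H-pyrazole.

What stands around the reacting atoms? H5 sits on C5, a methyl carbon attached to C3, and its destination is C6, which carries a methyl group of its own. The chain between these two carbons runs through C3, C2, N10 and N7. C3 holds a second methyl group, and C2 bears a fluorophenyl ring. The drawing also rearranges that chain: C5-C3 rises to a double bond, C3-C2 drops to a single bond, C2-N10 rises to a double bond, and N7-C6 drops from a triple to a double bond.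

How long are the two bonds to hydrogen on the way across? The calculation has H5-C5 measuring 1.11 Å at the reactant end of the path and H5-C6 measuring 1.10 Å at the product end of the path. The saddle point has 1.41 Å for H5-C6 and 1.32 Å for H5-C5 at the transition state.

How far has each bond come there? Here by bond order is meant the Wiberg bond order in the IAO basis, by charge the IAO charge, at B3LYP-D3(BJ)/def2-SVP. The optimised structure has a bond order of 0.40 for H5-C6 at the transition state and a bond order of 0.52 for H5-C5. Put as progress, H5-C6 stands at 43% of its change in bond order, and H5-C5 stands at 45% of its change in bond order.

Which of the two has come further? H5-C5 and H5-C6 are about equally far along at the transition state, with a synchronicity of 0.98 at the transition state.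

What motion carries the system over? The saddle point has a single imaginary frequency of 1231i cm-1. In that motion, H5-C6 makes up 51% of the stretching of the two forming and breaking bonds in the imaginary mode, and H5-C5 makes up 49% of the stretching of the two forming and breaking bonds in the imaginary mode.

What has happened along the chain at that point? The structure shows a bond order of 1.28 for C5-C3 at the transition state, a bond order of 1.28 for C2-N10 and a bond order of 1.41 for C3-C2. At the nitrogen end it shows a bond order of 1.98 for N7-C6 and a bond order of 1.37 for N7-N10.

Does the moving hydrogen change its charge on the way? The calculation gives H5 with a charge of 0.13 e at the reactant end of the path and H5 with a charge of 0.12 e at the transition state.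

Where between reactant and product does this point lie? The saddle point is central, and the path runs in one stage.

How high is the barrier? For the energies, energies are given in free energy (low modes after Grimme, 1 M) at ωB97M-V/def2-TZVP//B3LYP-D3(BJ)/def2-SVP in the gas phase and a barrier is counted from the minimum at the reactant end of the path, unless something else is named. On the geometries optimised at B3LYP-D3(BJ)/def2-SVP, the saddle point's and those of the minima on both sides, the barrier in free energy (low modes after Grimme, 1 M) above the minimum at the reactant end of the path in the gas phase comes to 16.6 kcal/mol at B3LYP-D3(BJ)/def2-SVP, 16.1 kcal/mol at B3LYP-D3(BJ)/6-31G(d), 19.7 kcal/mol at M06-2X/6-31G(d), 18.3 kcal/mol at ωB97X-D/def2-SVP and 20.0 kcal/mol at ωB97M-V/def2-TZVP.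

What does a continuum medium do to the barrier? At B3LYP-D3(BJ)/def2-SVP, in electronic energy, a conductor-like polarizable continuum model of acetonitrile in place of the gas phase lowers the barrier, counted from the reactant at its lowest located minimum, by 1.1 kcal/mol. For the other medium, at B3LYP-D3(BJ)/def2-SVP, in electronic energy, a conductor-like polarizable continuum model of toluene in place of the gas phase moves the barrier, counted from the reactant at its lowest located minimum, by 0.5 kcal/mol: the two values count as about the same.

Where does the step end? The far end of the path stands at a reaction energy of -29.7 kcal/mol at ωB97M-V/def2-TZVP//B3LYP-D3(BJ)/def2-SVP in the gas phase, in free energy (low modes after Grimme, 1 M), between the minima at the two ends of the path.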